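Start with what needs no calculation: the drawing. `C=C/[CH:1]=[N+:6](/C)[O-:7].FC(F)(F)OC[C:5]#[CH:3]>>C=C[C@H:1]1[N:6](C)[O:7][CH:3]=[C:5]1COC(F)(F)F`

C1 carries an ethenyl group and one hydrogen, and it is doubly bonded to N6. N6 bears a methyl group and the formal positive charge; O7 bears the formal negative charge. In the alkyne, C3 is the terminal carbon with its hydrogen, and C5 carries a methylene group whose oxygen holds the trifluoromethyl group. Two bonds form, C1-C5 and O7-C3, and a five-membered ring closes. C1-N6 drops to a single bond. C5-C3, drawn triple on the left, is drawn double on the right.

The step drawn here, read from left to right, is a 1,3-dipolar cycloaddition of a nitrone to an alkyne.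

At the saddle point the reacting atoms form a ring of five atoms. That saddle point and the minima on both sides were optimised at B3LYP-D3(BJ)/def2-SVP, and every other level named here is a single point on those geometries. Two things have to be known: how high is the barrier, and what does each other level do to the figure? Unless something else is named, barriers are counted from the separated molecules and given in electronic energy, in the gas phase, at B3LYP-D3(BJ)/def2-SVP.

What happens at B3LYP/def2-SVP? Going from B3LYP-D3(BJ)/def2-SVP to B3LYP/def2-SVP//B3LYP-D3(BJ)/def2-SVP, in electronic energy in the gas phase, raises the barrier, counted from the separated molecules, by 9.1 kcal/mol. And with the basis set changed, at B3LYP-D3(BJ)/def2-TZVP? Going from B3LYP-D3(BJ)/def2-SVP to B3LYP-D3(BJ)/def2-TZVP//B3LYP-D3(BJ)/def2-SVP, in electronic energy in the gas phase, raises the barrier, counted from the separated molecules, by 6.3 kcal/mol. A sceptic tries another name next, M06-2X/def2-TZVP: going from B3LYP-D3(BJ)/def2-SVP to M06-2X/def2-TZVP//B3LYP-D3(BJ)/def2-SVP, in electronic energy in the gas phase, raises the barrier, counted from the separated molecules, by 6.1 kcal/mol. What of ωB97M-V/def2-TZVP? Going from B3LYP-D3(BJ)/def2-SVP to ωB97M-V/def2-TZVP//B3LYP-D3(BJ)/def2-SVP, in electronic energy in the gas phase, raises the barrier, counted from the separated molecules, by 4.6 kcal/mol. One level remains, ωB97X-D/6-311+G(d,p), with a basis set of its own: going from B3LYP-D3(BJ)/def2-SVP to ωB97X-D/6-311+G(d,p)//B3LYP-D3(BJ)/def2-SVP, in electronic energy in the gas phase, raises the barrier, counted from the separated molecules, by 6.0 kcal/mol.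

Which barriers stand behind these shifts? With the saddle point and the minima on both sides kept as optimised at B3LYP-D3(BJ)/def2-SVP, the barrier in electronic energy above the separated molecules in the gas phase comes to 5.6 kcal/mol at B3LYP-D3(BJ)/def2-SVP, 14.7 kcal/mol at B3LYP/def2-SVP, 11.9 kcal/mol at B3LYP-D3(BJ)/def2-TZVP, 11.7 kcal/mol at M06-2X/def2-TZVP, 10.2 kcal/mol at ωB97M-V/def2-TZVP and 11.6 kcal/mol at ωB97X-D/6-311+G(d,p).

What separates the two ends of the step? For the same levels in the same order, the calculation gives a -47.7 kcal/mol reaction energy between the separate, relaxed molecules of the two sides, in electronic energy at B3LYP-D3(BJ)/def2-SVP in the gas phase. Beside it stands a -39.8 kcal/mol reaction energy between the separate, relaxed molecules of the two sides, in electronic energy at B3LYP/def2-SVP//B3LYP-D3(BJ)/def2-SVP in the gas phase. Then comes a -39.8 kcal/mol reaction energy between the separate, relaxed molecules of the two sides, in electronic energy at B3LYP-D3(BJ)/def2-TZVP//B3LYP-D3(BJ)/def2-SVP in the gas phase. Next stands a -46.1 kcal/mol reaction energy between the separate, relaxed molecules of the two sides, in electronic energy at M06-2X/def2-TZVP//B3LYP-D3(BJ)/def2-SVP in the gas phase. After that comes a -49.8 kcal/mol reaction energy between the separate, relaxed molecules of the two sides, in electronic energy at ωB97M-V/def2-TZVP//B3LYP-D3(BJ)/def2-SVP in the gas phase. The remaining level brings a -48.0 kcal/mol reaction energy between the separate, relaxed molecules of the two sides, in electronic energy at ωB97X-D/6-311+G(d,p)//B3LYP-D3(BJ)/def2-SVP in the gas phase.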